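The bonds to be made in `[NH:5]=[NH+:4][NH-:2].C[C:6]#[CH:8]>>C[C:6]1=[CH:8][NH:5][NH:4][NH:2]1` are N5-C8 and N2-C6: two new bonds, each from a nitrogen to a carbon, and as drawn no bond breaks outright. N5-N4 drops to a single bond. C8-C6, a triple bond in the alkyne, stands as a double bond in the product. N4-N2 is drawn as a single bond on both sides.

Which atoms of the nitrogen chain take the new bonds? The two ends, N5 and N2. The middle atom, N4, gains no new partner. In `[NH:5]=[NH+:4][NH-:2]`, N5 is doubly bonded to N4, N4 bears the formal positive charge, N2 bears the formal negative charge, and each of the three nitrogens carries one hydrogen.

Which end of the alkyne meets which nitrogen? In `C[C:6]#[CH:8]`, the two carbons differ: C6 bears the methyl group and C8 bears a hydrogen. N2 bonds to C6, the carbon with the methyl group, and N5 bonds to C8.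

What stands at the end of the step? The product `C[C:6]1=[CH:8][NH:5][NH:4][NH:2]1` is a ring of five atoms as drawn, running C6, C8, N5, N4, N2 and back to C6. The formal charges are gone, and each nitrogen keeps its hydrogen. The ring holds one double bond, C8-C6, and three nitrogens in a row joined by single bonds.

What lies between the two ends? Both new bonds belong to the same step, and at its saddle point the reacting atoms form a ring of five atoms.

How high is that saddle point?

Each number in a solvent rests on single points at the gas-phase geometries, in electronic energy at B3LYP-D3(BJ)/def2-SVP, and is set against the gas phase; the barrier is counted from the complex of the two partners; up to 0.5 kcal/mol counts as about the same. The calculation gives the step a barrier of 18.3 kcal/mol in the gas phase. For acetonitrile, the conductor-like model raises the barrier by 1.9 kcal/mol; SMD raises it by 1.7 kcal/mol. For toluene, the conductor-like model raises the barrier by 1.1 kcal/mol; SMD raises it by 0.6 kcal/mol. In the conductor-like model the barrier comes out 0.8 kcal/mol higher in acetonitrile than in toluene.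

Which atoms carry the change in charge? The charges are IAO charges. The labelled atoms are the three nitrogens N2, N4 and N5 and the two alkyne carbons C6 and C8, and at them N5-C8 and N2-C6 form, N5-N4 drops to a single bond, C8-C6 passes from a triple to a double bond as drawn, and N4-N2 stays drawn as a single bond. The labelled atoms bear 0.26 e less charge, whatever its sign, at the transition state than at the reactant end of the path. In every 100 steps computed alike whose labelled atoms bear over 0.10 e less charge, signs aside, at the transition state, acetonitrile in the conductor-like model lowers the barrier in 31, raises it in 33 and leaves it about the same in 36: this step belongs to the 33 with the higher barrier; in SMD acetonitrile raises this step's barrier.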